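Reading the groups off the drawing, left side and right side: `COC(OC)[N+:5](=[CH2:6])[CH-:9]/[CH:3]=[CH:7]\[CH3:2]>>COC(OC)[N:5]([CH3:6])/[CH:9]=[CH:3]\[CH:7]=[CH2:2]`. As drawn, from left to right, this step is a [1,6] shift of hydrogen from a methyl group, cis to the dipole on the far carbon of the vinyl group, to the methylene end of a vinyl azomethine ylide, giving an N-methyl-1-aminodiene. On the left, the reactant is neutral overall and has two formal charges, plus on N5 and minus on C9. N5 also carries a dimethoxymethyl group, a carbon with two methoxy groups. C6 has two hydrogens and a double bond to N5. The vinyl group is the C3-C7 double bond, with C9 at one end and the methyl carbon C2 at the other. C2 carries H2 and two other hydrogens. On the right, the product carries no formal charge: it is an open-chain diene, C9 to C2, with N5 on C9 and a terminal methylene at C2. C6 is a methyl group on N5, with three hydrogens, H2 among them. The new bond is H2-C6 and the broken one is H2-C2. In the same step N5-C6 drops to a single bond and C7-C3 drops to a single bond. C3-C9 rises to a double bond and C2-C7 rises to a double bond. The new C3-C9 double bond is drawn cis, with N5 and C7 on the same side. In this class one molecule becomes another; each reaction energy is the difference between the reactant and the product, each at its lowest located minimum: what the product side has, less what the reactant side has; a single level serves throughout, B3LYP-D3(BJ)/def2-SVP in the gas phase, for geometries and harmonic frequencies too; 298.15 K, every species an ideal gas at 1 atm; the entropy term means minus the temperature times the entropy of the product side less that of the reactant side, so lost entropy shows as a plus. The electronic reaction energy of this step, -27.6 kcal/mol, becomes -25.6 kcal/mol in free energy: the correction amounts to +2.0 kcal/mol. The entropy term alone comes to +0.8 kcal/mol: as many molecules leave as entered, and what changes is mostly vibration; the rest of the correction, +1.2 kcal/mol, is zero-point energy and thermal enthalpy. Leaving the class aside and counting all 17,607 computed steps in which one molecule becomes another, none larger than 26 non-hydrogen atoms, the middle one of the corrections is +0.1 kcal/mol; four in five stay between -1.6 kcal/mol and +3.1 kcal/mol; a step of an unknown class can go by the rule by the count of molecules: its electronic reaction energy alone, with a margin of 3.0 kcal/mol. Counting this class alone, 127 steps give a median correction of +1.4 kcal/mol, four in five between +0.3 kcal/mol and +2.5 kcal/mol; this step's own correction lies inside that range. The reaction energy in free energy of a further step of this class is estimated as its electronic reaction energy plus 1.4 kcal/mol, the margin being 1.1 kcal/mol, which is that range's greatest distance from the median and holds at least four in five of the counted corrections; it is the correction's spread that the margin measures: how accurate the reaction energy is at this level is another matter; a class whose margin is over half of its median (1.1 kcal/mol on 1.4 kcal/mol) settles the correction's sign in four cases of five and leaves its size between +0.3 kcal/mol and +2.5 kcal/mol: the sign carries over, the amount does not. On this step the rule by the count of molecules adds nothing: -27.6 kcal/mol against -25.6 kcal/mol computed, 2.0 kcal/mol apart, inside the count's margin of 3.0 kcal/mol. The class's rule yields -27.6 kcal/mol plus 1.4 kcal/mol, that is -26.2 kcal/mol, and leaves 0.6 kcal/mol to the computed -25.6 kcal/mol: inside the class's margin of 1.1 kcal/mol; on this step the class's rule is the closer of the two.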